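How does this step run, from the drawn structures to the new ring: `COC/[CH:5]=[S+:3]/[O-:2].COC(=O)C[C:7]#[CH:6]>>COC[C@H:5]1[S:3][O:2][CH:6]=[C:7]1CC(=O)OC`?

Begin with the bonds. C5-C7 and O2-C6 have to form, and both are new. C5-S3 drops to a single bond, and C7-C6, drawn as a triple bond on the left, is drawn as a double bond on the right. Neither partner loses an atom.

The step drawn here, read from left to right, is a 1,3-dipolar cycloaddition of a sulfine (a thiocarbonyl oxide) to an alkyne.

Partner A is `COC/[CH:5]=[S+:3]/[O-:2]`, which bears O2, S3 and C5, and partner B is `[CH:6]#[C:7]CC(=O)OC`, which bears C6 and C7. C5 carries the methoxymethyl group and a hydrogen. C7 carries the methylene that leads to the ester group, and C6 carries a hydrogen. The product, `COC[C@H]1SOC=C1CC(=O)OC`, is drawn with a ring of five atoms.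

One word on terms before the questions: by bond order is meant the Wiberg bond order in the IAO basis, by charge the IAO charge, at B3LYP-D3(BJ)/def2-SVP. Three things stay open in the drawing. How long are the new bonds at the saddle point? Does one of them run ahead of the other, given the different groups on C5 and C7? And which partner hands over electrons as the two meet?

Take the geometry to begin with. The optimised structure has 2.26 Å for C5-C7 and 2.10 Å for O2-C6 at the transition state, and it shows a single imaginary frequency of 468i cm-1. For comparison, the other end of the path has C5-C7 at 1.52 Å at the product end of the path and O2-C6 at 1.35 Å.

Now the pace of the two bonds. Along the path C5-C7 and O2-C6 change together, and at the transition state, C5-C7 and O2-C6 are about equally far along. The saddle point shows a bond order of 0.33 for C5-C7 at the transition state and a bond order of 0.33 for O2-C6. The bonds already present in the partners stand at a bond order of 1.35 for C5-S3, a bond order of 2.47 for C7-C6 and a bond order of 1.15 for S3-O2. How far along the path does this place the structure? On average the two forming bonds stand at 31% of their change in bond order, and the saddle point is early.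

Next, the electrons. Looking at the frontier orbitals, the gap from the HOMO of partner B to the LUMO of partner A at B3LYP-D3(BJ)/def2-SVP, 5.4 eV, is smaller than the gap from the HOMO of partner A to the LUMO of partner B at B3LYP-D3(BJ)/def2-SVP, 6.6 eV. In the calculation, partner B has given up 0.03 e of charge at the transition state.

That leaves the height of the climb and the place where the step ends. What follows is free energy (harmonic, 1 atm) at ωB97X-D/def2-TZVP on geometries from B3LYP-D3(BJ)/def2-SVP in the gas phase, with each barrier counted from the complex of the two partners, wherever nothing else is named. The calculation gives a 31.9 kcal/mol barrier above the complex of the two partners, in free energy (harmonic, 1 atm) at ωB97X-D/def2-TZVP//B3LYP-D3(BJ)/def2-SVP in the gas phase. Beyond the saddle point the path ends with a reaction energy of -40.3 kcal/mol between the minima at the two ends of the path, in free energy (harmonic, 1 atm) at ωB97X-D/def2-TZVP//B3LYP-D3(BJ)/def2-SVP in the gas phase.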